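You ask: how high is the barrier of this step, when one saddle point seems to carry several numbers?

Start with the bonds that have to be made and broken, and read them off the drawn reaction: `CC(=O)N(C)[C:6]1=[CH:1][CH2:8][CH:5]=[CH:2][CH2:4]1>>CC(=O)N(C)[c:6]1[cH:1][cH:8][cH:5][cH:2][cH:4]1.[H][H]`. H8-H4 is the one new bond, and it forms between a hydrogen on C8 and a hydrogen on C4. H8-C8 and C4-H4 are the two bonds that break. The drawn reactant has a ring of six carbon atoms, and that ring carries the amide group. C8-C1, C8-C5, C6-C4 and C4-C2 gain double-bond character. C1-C6 and C2-C5 are the two drawn double bonds of the reactant, and their bond order goes down.

The step drawn here, read from left to right, is a loss of dihydrogen from a cyclohexa-1,4-diene to an arene.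

Three questions stay open. How high is the saddle point that links this reactant with these products? Does that height change with the kind of energy quoted? And from which point does the count begin? The drawing answers none of these, so we turn to the calculation.

Energies are given in electronic energy at ωB97M-V/def2-TZVP//B3LYP-D3(BJ)/def2-SVP in the gas phase, unless something else is named, and a barrier is counted from the reactant at its lowest located minimum.

The bare electronic energy is the place to begin. The calculation finds a barrier of 50.2 kcal/mol in electronic energy above the reactant at its lowest located minimum at ωB97M-V/def2-TZVP//B3LYP-D3(BJ)/def2-SVP in the gas phase.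

Now walk through the kinds of energy one at a time. The saddle point stays the same throughout, and the bookkeeping around it changes. Zero-point energy comes in next. With it the step has a barrier of 45.9 kcal/mol in electronic energy with zero-point energy above the reactant at its lowest located minimum at ωB97M-V/def2-TZVP//B3LYP-D3(BJ)/def2-SVP in the gas phase. Enthalpy is the next rung of the ladder. Here the step stands at a barrier of 45.3 kcal/mol in enthalpy above the reactant at its lowest located minimum at ωB97M-V/def2-TZVP//B3LYP-D3(BJ)/def2-SVP in the gas phase. Then comes free energy, with every vibration treated as harmonic. That treatment yields a barrier of 47.1 kcal/mol in free energy (harmonic, 1 atm) above the reactant at its lowest located minimum at ωB97M-V/def2-TZVP//B3LYP-D3(BJ)/def2-SVP in the gas phase.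

The treatment of low modes after Grimme gives each vibration an entropy between that of a harmonic oscillator and that of a free rotor, closer to the rotor the softer the vibration, and it leaves zero-point energy and enthalpy harmonic. Applied to this step, it brings a barrier of 46.7 kcal/mol in free energy (low modes after Grimme, 1 atm) above the reactant at its lowest located minimum at ωB97M-V/def2-TZVP//B3LYP-D3(BJ)/def2-SVP in the gas phase.

Last comes the change of standard state, taken for each of the two treatments of the vibrations. The harmonic treatment then has a barrier of 47.1 kcal/mol in free energy (harmonic, 1 M) above the reactant at its lowest located minimum at ωB97M-V/def2-TZVP//B3LYP-D3(BJ)/def2-SVP in the gas phase. The treatment after Grimme then has a barrier of 46.7 kcal/mol in free energy (low modes after Grimme, 1 M) above the reactant at its lowest located minimum at ωB97M-V/def2-TZVP//B3LYP-D3(BJ)/def2-SVP in the gas phase.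

Now the starting point of the count. So far every barrier has used the zero named at the outset. The path has a further starting point, the minimum at its reactant end. From there the calculation has a barrier of 50.2 kcal/mol in electronic energy above the minimum at the reactant end of the path at ωB97M-V/def2-TZVP//B3LYP-D3(BJ)/def2-SVP in the gas phase.

Where does the step lead? It ends in the arene and dihydrogen. The calculation arrives at a 0.4 kcal/mol reaction energy in electronic energy between the minima at the two ends of the path at ωB97M-V/def2-TZVP//B3LYP-D3(BJ)/def2-SVP in the gas phase. Beside it stands a -2.2 kcal/mol reaction energy in electronic energy between the minima at the two ends of the path at B3LYP-D3(BJ)/def2-SVP in the gas phase.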